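`CC(=O)[N-:7]/[N+:4](C)=[N:9]/C.C[C:6]#[C:5]Br>>CC(=O)[N:7]1[N:4](C)[N:9](C)[C:5](Br)=[C:6]1C`

`CC[N-:7]/[N+:4](C)=[N:9]/C.C[C:6]#[C:5]Br>>CC[N:7]1[N:4](C)[N:9](C)[C:5](Br)=[C:6]1C`

As drawn, from left to right, either reaction is a 1,3-dipolar cycloaddition of an azimine to an alkyne.

The single change between the two structures is the group on N7: an acetyl group in the acetyl member, an ethyl group in the ethyl member. Everything else is common to both reactions. The azimine is an open chain of three nitrogen atoms, N7, N4 and N9. N7 carries the formal negative charge, and N4 carries the formal positive charge and a methyl group; N4 is double-bonded to N9, which bears a second methyl group. The partner is the same alkyne in both members, with bromine on C5 and a methyl group on C6. Two bonds form: N9-C5 and N7-C6. N9-N4 drops to a single bond, the triple bond C5-C6 becomes a double bond, and no bond breaks as drawn. The varied group stands directly on a reacting atom: N7 is one of the two azimine atoms that gain a new bond. Each product is a ring of five atoms, N7, N4, N9, C5 and C6, with a methyl group on each of N4 and N9, bromine on C5, a methyl group on C6, and the acetyl or ethyl group on N7; C5-C6 is the one double bond of the ring.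

For either member a barrier is the height above the separated molecules; all barriers here are electronic energies from one level, B3LYP-D3(BJ)/def2-SVP; no structure is optimised anew in the solvent model: the geometries are the gas-phase ones; two barriers that lie 1.0 kcal/mol or less apart count as too close to call. For the acetyl member the barrier in the gas phase is 4.6 kcal/mol, for the ethyl member it is 12.7 kcal/mol; the acetyl member's is the lower by 8.1 kcal/mol. The barriers in a conductor-like polarizable continuum model of acetonitrile are 8.6 kcal/mol for the acetyl member and 15.8 kcal/mol for the ethyl member: the acetyl member has the lower barrier, by 7.2 kcal/mol. Set against the gas phase, the conductor-like model of acetonitrile moves the acetyl member's barrier by +4.0 kcal/mol and the ethyl member's by +3.1 kcal/mol; taken as the ethyl member's barrier less the acetyl member's, the gap is +8.1 kcal/mol in the gas phase and +7.2 kcal/mol in the conductor-like model of acetonitrile, a move of 0.9 kcal/mol. Across 354 counted pairs of 297 reactions in this class, by size, the median move is 3.7 kcal/mol for a barrier and 1.1 kcal/mol for a gap, and eight gaps of ten move by 2.1 kcal/mol or less; taken over the 213 pairs whose gap is called in the gas phase: the same order in the conductor-like model of acetonitrile in 173, the other order in 2, too close to call in 38; this pair is among those counted. If a further pair of this class is in question, what the gap is in the gas phase serves as the estimate in the conductor-like model of acetonitrile, and eight of ten stay within 2.1 kcal/mol of that; a barrier by itself moves by 3.7 kcal/mol in the median, at least twice as far as a gap (1.1 kcal/mol); these numbers leave aside how near the continuum model comes to the truth. With 0.9 kcal/mol, the move of this pair's gap lies within the allowance of 2.1 kcal/mol; and the order stands: the lower barrier is the acetyl member's in the gas phase and in the conductor-like model of acetonitrile.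

How often such an estimate holds was counted on some computed cases of the class; for further cases it may hold less often.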